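Let us begin with what the forecaster could see: the drawn structures and the bonds that change. It could see none of the numbers of the calculation, and those are what we hold back for now. We put the step on the board: `FC(F)(c1cc(nc(n1)N(CC1CC1)[C:5]([O:6][C:3](C)([CH3:9])C)=[O:2])-c1occc1)F>>[C:3](C)(C)=[CH2:9].c1(-c2ccco2)nc(nc(c1)C(F)(F)F)N([C:5](=[O:6])[OH:2])CC1CC1`. As drawn, the step is a loss of isobutene from a tert-butyl carbamate.

We read the labels slowly. C3 carries two methyl groups and the methyl carbon C9, and it is joined through O6 to C5. C5 also bears the carbonyl oxygen O2 and a nitrogen. That nitrogen carries a cyclopropylmethyl group and a pyrimidine ring, and the ring has a furan ring and a trifluoromethyl group on it. Three bonds form or break: O2-H9 forms, while C3-O6 and C9-H9 break. C5-O2 falls to a single bond, and O6-C5 and C3-C9 each rise to a double bond.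

Now the forecaster's reasoning, as it stood before any number. The forecaster expected the tertiary centre C3 to stabilize positive charge well. It reasoned that C3-O6 should stretch far ahead of the proton transfer. The forecaster pictured a polar transition state with ion-pair character. It also pictured H9 in a fairly central place between C9 and O2. H9 would sit slightly nearer to C9, and C9-H9 would be well stretched.

For the barrier, the forecaster turned to the nitrogen. It reasoned that the nitrogen lone pair was shared with the electron-poor pyrimidine ring. That should make O2 a weaker base, and it should also make the departing carbamate a better leaving group. The forecaster judged the leaving-group effect to matter more, so it expected a barrier modestly lower than for a simple alkyl carbamate. The forecaster argued that charge separation would remain costly in the gas phase.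

We leave the forecast there and turn to the calculation. Both energies and geometries were obtained with the neural network potential OrbMol v2. The potential was built to copy ωB97M-V with def2-TZVPD. Every electronic energy holds a correction from a small network taught on related steps at the potential's target DFT level. Before any energy goes on the board, barriers start from the path's first minimum, as gas-phase electronic energy.

How high is the climb? It comes out as a barrier of 41.8 kcal/mol. The blind guess of 38.0 kcal/mol for the barrier was 3.8 kcal/mol too low. For the step as a whole we write down an energy of reaction of 10.5 kcal/mol, from one end of the path to the other, the products staying together as one complex. The path started from a single initial conformer.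

We turn to the bonds themselves, and one definition goes on the board: GFN2-xTB yielded the bond orders, of Wiberg's kind. We take C3-O6 now, and we write C3-O6 at 1.47 Å at the reactant end of the path next to C3-O6 at 2.15 Å at the saddle. Two entries go beside these, a C3-O6 bond order of 0.22 and a C3-C9 bond order of 1.35. Around C5 we write a C5-O2 bond order of 1.39 and an O6-C5 bond order of 1.45.

H9 comes next, with its two partners C9 and O2. Here we write a C9-H9 bond order of 0.54 and an O2-H9 bond order of 0.28. The carbon side of H9 has C9-H9 of length 1.09 Å at the reactant end of the path, then C9-H9 at 1.26 Å at the saddle point. The forecast of 1.29 Å for C9-H9 came out 0.03 Å too long. The oxygen side of H9 has O2-H9 of length 0.98 Å at the product end of the path, then O2-H9 at 1.39 Å at the saddle point. The guess of 1.33 Å for O2-H9 lay 0.06 Å too short. Zero-point energy is not part of the electronic energies, while a hydrogen moves in this step.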